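`C/[CH:7]=[C:4](/O)[C@:3](C)(N)[CH:9]=O`

In this reaction one carbon-carbon bond forms and one breaks: C9-C7 forms and C3-C9 breaks. Which other reactions change the same bonds, and what do they say about this one ahead of its own calculation? The structures come first. The reactant is `C/[CH:7]=[C:4](/O)[C@:3](C)(N)[CH:9]=O`. Its carbon C3 carries a methyl group, an amino group, the formyl carbon C9 and the enol carbon C4. C4 bears a hydroxyl group and is drawn with a double bond to C7, which holds a methyl group and a hydrogen. The product is `C[C@@H:7]([CH:9]=O)/[C:4](O)=[C:3](/C)N`. There the formyl group stands on C7, and the double bond is drawn between C3 and C4. The formyl group thus moves from one end of the three-carbon unit C3, C4, C7 to the other end. C3-C4 rises to a double bond, and C4-C7 drops to a single bond. The reacting atoms C3, C4, C7 and C9 form a ring of four atoms at the transition state. The amino group stays on C3 and the hydroxyl group stays on C4.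

What makes a set of reactions comparable with this one? The members of the class share this much: C9-C7 forms, C3-C9 breaks, and C3-C4 and C4-C7 change their bond order, from one reactant molecule, in the RGD1 data set, computed anew at B3LYP-D3(BJ)/def2-SVP. Nothing else is shared by rule. The numbers of the class are counted over 55 of the reactions of this class from the RGD1 data set that we have computed anew, each with a path of our own that joins its two ends.

The geometry of the saddle point is the first thing to ask about. How long is the breaking bond where the migrating carbon is on its way? Among the transition states counted, the spread runs from a 10th-percentile C3-C9 length of 1.76 Å at the transition states of the class to a 90th-percentile C3-C9 length of 2.33 Å. From the other members a length can be proposed for the case itself. For the breaking bond, the class card's estimate of 1.96 Å for C3-C9 at the transition state, made without this reaction, came out 0.06 Å too long. For the forming bond, the class card's estimate of 1.98 Å for C9-C7 at the transition state, made without this reaction, came out 0.06 Å too long. The optimised saddle point of this reaction has 1.92 Å for C9-C7 and 1.90 Å for C3-C9 at the transition state. As for its place along the path, the saddle point is central.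

How high is the climb to such a four-atom ring? For the energies, the level is ωB97M-V/def2-TZVP//B3LYP-D3(BJ)/def2-SVP in the gas phase and the energies are given in electronic energy, unless something else is named; a barrier is counted from the minimum at the reactant end of the path. The anchor is a median barrier of the class of 66.0 kcal/mol in electronic energy above the minimum at the reactant end of the path. The spread around it is marked at one end by a 10th-percentile barrier of the class of 47.8 kcal/mol. At the other end stands a 90th-percentile barrier of the class of 89.3 kcal/mol. The members also give a median reaction energy of the class of 6.2 kcal/mol in electronic energy. How reliable is a median used as a forecast for a single member? The test on the counted reactions themselves yields a mean absolute error of 13.1 kcal/mol for the card's own estimate of the barrier in electronic energy (the median of the other members), each member left out in turn. Applied to the formyl shift at hand, the class card's estimate of 66.2 kcal/mol for the barrier in electronic energy above the minimum at the reactant end of the path at ωB97M-V/def2-TZVP//B3LYP-D3(BJ)/def2-SVP in the gas phase, made without this reaction, came out 21.1 kcal/mol too high. The reaction's own path then supplies the remaining two energies. Between its ends the calculation finds a reaction energy of -6.1 kcal/mol in electronic energy between the minima at the two ends of the path at ωB97M-V/def2-TZVP//B3LYP-D3(BJ)/def2-SVP in the gas phase. At the saddle point it has a barrier of 45.1 kcal/mol in electronic energy above the minimum at the reactant end of the path at ωB97M-V/def2-TZVP//B3LYP-D3(BJ)/def2-SVP in the gas phase.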